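A: How high is the barrier of this vinyl ether rearrangement, and how far does it differ from one set of surroundings to another?

B: Start with what sits on the reacting atoms, in the reaction as drawn: `Brc1ccc([C:5]#[C:1][CH2:8][O:4][CH:7]=[CH2:6])cc1>>Brc1ccc([C:5]([CH2:6][CH:7]=[O:4])=[C:1]=[CH2:8])cc1`. Carbon C5 carries the bromophenyl ring, with the bromine para to the alkyne, and is triple-bonded to C1. The other neighbour of C1 is the methylene carbon C8. C8 is bonded to the ether oxygen O4, and O4 holds the vinyl group, whose inner carbon is C7 and whose terminal methylene is C6. Walk along that chain and you count C5, C1, C8, O4, C7 and C6: six atoms, with C5 at one end and C6 at the other.

Turn to the product. C6 is bonded to C5 there, so a new carbon-carbon bond joins the two ends of the chain. O4 has lost C8 and is the oxygen of an aldehyde, with C7 as its carbon. C8 is a methylene end, doubly bonded to C1, and C1 is doubly bonded to C5: the alkyne has become an allene, with the bromophenyl ring still on C5. Every hydrogen stays on the carbon that held it: C6 and C8 keep two each, and C7 keeps one. So one carbon-carbon bond forms, one carbon-oxygen bond breaks, and the other four bonds of the chain change their order. At the saddle point the reacting atoms form a ring of six atoms, C5, C1, C8, O4, C7 and C6.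

No structure was relaxed in a solvent: each number there rests on single points at the gas-phase geometries and is set against the gas phase; energies are electronic, at B3LYP-D3(BJ)/def2-SVP, the barrier counted from the minimum at the reactant end of the path; 0.5 kcal/mol or less counts as about the same. The calculation finds for this rearrangement a barrier of 28.1 kcal/mol in the gas phase. With the conductor-like model, acetonitrile raises the barrier by 0.4 kcal/mol; toluene raises it by 0.2 kcal/mol: both count as about the same as in the gas phase. With SMD, acetonitrile raises the barrier by 0.8 kcal/mol; toluene raises it by 0.3 kcal/mol: the second counts as about the same as in the gas phase. For each solvent the two continuum models, the conductor-like one and SMD, give barriers within 0.5 kcal/mol of each other. Charges are IAO charges. The labelled atoms are the alkyne carbons C5 and C1, the methylene carbon C8, the ether oxygen O4 and the vinyl carbons C7 and C6; at them C6-C5 forms, O4-C8 breaks, C7-O4 and C8-C1 each rise to a double bond, C6-C7 drops to a single bond, and C1-C5 drops from a triple to a double bond. Signs aside, the labelled atoms bear 0.16 e more charge at the transition state than at the reactant end of the path. In every 100 steps computed alike whose labelled atoms bear over 0.10 e more charge, signs aside, at the transition state, acetonitrile in the conductor-like model lowers the barrier in 64, raises it in 16 and leaves it about the same in 20: this step belongs to the 20 with about the same barrier; in SMD acetonitrile raises this step's barrier.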